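Which bonds have to be made and broken in `[BH3-:7][NH3+:9].c1coc([N:4]=[CH2:6])c1>>[BH2:7][NH2:9].c1coc([NH:4][CH3:6])c1`? H9-N4 and H7-C6 form; H9-N9 and B7-H7 break.

The step drawn here, read from left to right, is a transfer of two hydrogens from an amine borane to an imine.

What sits at the reacting atoms? In the amine borane `[BH3-:7][NH3+:9]`, B7 bears three hydrogens, H7 among them, and carries the formal negative charge. N9 bears three hydrogens, H9 among them, and carries the formal positive charge. In the imine `[CH2:6]=[N:4]c1ccco1`, C6 is a methylene end, double-bonded to N4. N4 carries a furan ring, five-membered with one oxygen, through the ring carbon next to that oxygen.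

What is new in the products? C6-N4 drops to a single bond in the amine `[CH3:6][NH:4]c1ccco1`, where N4 bears the former H9 and C6 is a methyl group. In `[BH2:7][NH2:9]`, B7 and N9 bear two hydrogens each, and neither carries a formal charge.

Counted from the separated molecules: electronic energies, gas phase, geometries from B3LYP-D3(BJ)/def2-SVP throughout. At M06-2X/def2-TZVP this step's barrier is 7.1 kcal/mol, at ωB97M-V/def2-TZVP 8.8 kcal/mol: a move by +1.7 kcal/mol. Its class, 73 steps computed alike, has a median of +1.6 kcal/mol for that change, with eight of ten from +1.0 kcal/mol to +2.2 kcal/mol: this step lies inside that span. What carries over to a next step computed alike is the barrier at M06-2X/def2-TZVP plus the class's median, with an allowance of 0.6 kcal/mol, as an estimate of the barrier at ωB97M-V/def2-TZVP: the sum lay that near in eight of ten or more of the steps counted. Taken as it is, this step's barrier at M06-2X/def2-TZVP misses the one at ωB97M-V/def2-TZVP by 1.7 kcal/mol; the class's median added gives a sum of 8.7 kcal/mol, 0.1 kcal/mol away: within the allowance. This step is not among the 73 steps counted.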